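Which groups sit on the reacting atoms of `O=[N+]([O-])c1ccc([N:9]=[N+:5]=[N-:1])cc1.C[C:7]#[CH:2]>>C[c:7]1[n:9](-c2ccc([N+](=O)[O-])cc2)[n:5][n:1][cH:2]1`?

As drawn, from left to right, this step is a 1,3-dipolar cycloaddition of an azide to an alkyne.

What does the azide carry? In `[N-:1]=[N+:5]=[N:9]c1ccc([N+](=O)[O-])cc1` a benzene ring bears two substituents, para to each other: a nitro group and a chain of three nitrogens. N9 is the chain atom bonded to the ring carbon, and it bears the para-nitrophenyl group. N5 is the middle nitrogen, with the formal positive charge. N1 is the end nitrogen, with the formal negative charge, and its only neighbour is N5.

What does the alkyne carry? In `[CH:2]#[C:7]C` the triple bond is C7-C2. A methyl group sits on C7 and one hydrogen sits on C2.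

Which atoms become bonded? Two bonds form. N9-C7 forms between the nitrogen with the para-nitrophenyl group and the carbon with the methyl group. N1-C2 forms between the end nitrogen and the carbon with the hydrogen.

What does the product look like as drawn? `C[c:7]1[cH:2][n:1][n:5][n:9]1-c1ccc([N+](=O)[O-])cc1` is one molecule with a five-membered ring of three nitrogens and two carbons. Its para-nitrophenyl group on N9 and its methyl group on C7 stand on adjacent ring atoms. C7-C2, triple in the alkyne, is a ring bond here, and N9-N5 and N5-N1 are ring bonds as well. N5 and N1 carry no formal charge in this structure.

No structure was relaxed in a solvent model: each such model acts on the gas-phase geometries as they are; all barriers rest on electronic energies from B3LYP-D3(BJ)/def2-SVP; a barrier is counted from the separated molecules.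

This step's barrier is 13.5 kcal/mol in the gas phase and 14.6 kcal/mol in a conductor-like polarizable continuum model of toluene: the change of medium shifts the barrier by +1.1 kcal/mol.

Looking at all 486 counted steps of this class, the same change of medium shifts the barrier by +1.1 kcal/mol in the median, and by +0.6 kcal/mol to +1.7 kcal/mol in eight of ten; this step is one of the counted; it lies within that span.

For a further step that belongs to this class, its barrier in the gas phase plus 1.1 kcal/mol stands for the one in the conductor-like model of toluene, in most cases within 0.6 kcal/mol (so far does the span reach from its median); the margin is as wide as the shift scatters in the class and says nothing of a model's accuracy; at 0.6 kcal/mol the margin is over half of the median's 1.1 kcal/mol: the rule says which way the barrier shifts rather than how far.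

For the step at hand, 13.5 kcal/mol plus 1.1 kcal/mol gives 14.6 kcal/mol, the very value computed in the conductor-like model of toluene, to the tenth; the barrier in the gas phase, left as it is, lies 1.1 kcal/mol from the value computed in the conductor-like model of toluene.

How often such an estimate holds was counted on some computed cases of the class; for further cases it may hold less often.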